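`C[C:8](C)=[N+:1](C1CC1)[B-:6](F)(F)[CH2:5][CH:2]=[CH2:9]`

What does exchanging the group on N1 do to the step that moves an allyl chain from boron to carbon?

The single change is that group: cyclopropyl in `[CH2:9]=[CH:2][CH2:5][B-:6](F)(F)[N+:1](=[C:8](C)C)C1CC1` and cyanomethyl in `[CH2:9]=[CH:2][CH2:5][B-:6](F)(F)[N+:1](CC#N)=[C:8](C)C`. The remainder of the two molecules is alike. N1 is double-bonded to C8, which carries two methyl groups, and single-bonded to B6, which carries two fluorine atoms and the chain of C5, C2 and C9 that ends in a terminal alkene. For the cyclopropyl member the step is drawn as `C[C:8](C)=[N+:1](C1CC1)[B-:6](F)(F)[CH2:5][CH:2]=[CH2:9]>>C[C:8](C)([CH2:9][CH:2]=[CH2:5])[N:1](C1CC1)[B:6](F)F`, and the cyanomethyl member is drawn with the same atom labels. C9-C8 forms and C5-B6 breaks in the same step. C2-C5 rises to a double bond, C9-C2 drops to a single bond, and N1-C8 drops to a single bond.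

The varied group stands on N1. That atom is bonded directly to C8, where a bond forms, and to B6, where a bond breaks. The change sits next to both of these atoms. What does it do to the barrier? What does each transition state look like at C9-C8 and at C5-B6? Where does each step end?

Unless the sentence names something else, read every energy as electronic energy at ωB97M-V/def2-TZVP on geometries from B3LYP-D3(BJ)/def2-SVP in the gas phase and every barrier as measured from the reactant at its lowest located minimum. Going from the cyclopropyl member to the cyanomethyl member lowers the barrier in electronic energy above the reactant at its lowest located minimum at ωB97M-V/def2-TZVP//B3LYP-D3(BJ)/def2-SVP in the gas phase by 2.0 kcal/mol, from 13.6 kcal/mol to 11.6 kcal/mol.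

Now the two saddle points. The cyclopropyl member's transition state has its reacting atoms in a ring of six atoms, a chair, and the cyanomethyl member's transition state has its reacting atoms in a ring of six atoms, a chair. The bond orders are of Wiberg's kind, in the IAO basis and the charges are IAO charges, at B3LYP-D3(BJ)/def2-SVP. Each of the two bonds has one end on an atom bonded to N1. Take C9-C8, then C5-B6: how far has each come in the two members, and what charge sits on C9, C5, B6 and C8? The two members are about the same in the share of its change in bond order that C9-C8 has made, the share of its change in bond order that C5-B6 has made, the charge on C9, the charge on C5, the charge on B6 and the charge on C8, all at the transition state.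

The step ends with the chain on C8 through C9 and with B6 still on N1, in `C=CCC(C)(C)N(B(F)F)C1CC1` and in `C=CCC(C)(C)N(CC#N)B(F)F`. For these two end points, the reaction energy in electronic energy between the reactant and the product, each at its lowest located minimum at ωB97M-V/def2-TZVP//B3LYP-D3(BJ)/def2-SVP in the gas phase for the cyanomethyl member, -18.0 kcal/mol, is lower than that for the cyclopropyl member, -16.5 kcal/mol.

The two barriers can also be set side by side at the level of the geometries: the barrier in electronic energy above the reactant at its lowest located minimum at B3LYP-D3(BJ)/def2-SVP in the gas phase for the cyanomethyl member, 8.3 kcal/mol, is lower than that for the cyclopropyl member, 10.0 kcal/mol.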